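The forecaster's first thought on seeing the structures is that a four-centre exchange of this kind should get no orbital help at all. Let us put the drawing on the board and follow that thought. The reactant is `CC(=O)C(C)CC(C)O`, drawn with labels as `CC(C[CH:8](C)O)[C:7](=O)[CH3:2]`. C7 is the carbonyl carbon, C2 is the methyl carbon attached to it, C8 is the carbon that carries the hydroxyl group, and H8 is the hydrogen on C8. The products are `CC1C[C:8](C)(O)[C:7]1=O` and methane. Four bonds change in the drawing. C2-C7 breaks and C8-H8 breaks. C8-C7 forms, so a four-membered ring with the ketone in it closes, and C2-H8 forms, which gives the methane. At the saddle point the reacting atoms C2, H8, C8 and C7 make a ring of four atoms.

Now the reasoning from the structures alone. The forecaster reasoned that two sigma bonds swapping partners through such an array should cost very much energy. It reasoned that the price should be like that of homolysis of the weaker breaking bond, and that something should come on top. The forecaster thought the hydroxyl group on C8 would weaken the bond to H8 slightly, and it thought the ketone would give a slight stabilisation at C7 as the methyl group leaves. Neither group was expected to open a pericyclic route. On the geometry, the forecaster argued that the methyl group would have to travel across the ring to reach H8, so it expected a strongly stretched bond between C2 and C7. The hydrogen was pictured as shared between C8 and C2, and its old bond was expected to be roughly midway to breaking. For the look of the saddle point, the forecaster judged that the burden on the product side and the stretched bonds should balance out, and it guessed a central transition state.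

That is the forecast; we turn to the calculation, and we begin with the geometry. In the reactant we have C2-C7 measuring 1.52 Å at the reactant end of the path and C8-H8 measuring 1.11 Å. At the saddle point the optimised structure has C2-C7 measuring 2.02 Å at the transition state. On this methyl departure, the forecast of 2.25 Å for C2-C7 came out 0.23 Å too long. The hydrogen comes next, and the same structure shows C8-H8 measuring 1.60 Å. The forecast of 1.45 Å for C8-H8 came out 0.15 Å too short, which counts as a hit. The two new contacts complete the ring, with C2-H8 measuring 1.47 Å and C8-C7 measuring 2.04 Å.

Lengths alone do not tell us how much bonding is left, so we need bond orders. A word on what they mean here: the charges are IAO charges and the bond orders are of Wiberg's kind, in the IAO basis, at B3LYP-D3(BJ)/def2-SVP. For the two breaking bonds, the bond order of C2-C7 at the transition state, 0.39, is larger than that of C8-H8, 0.19. For the two forming bonds, the bond order of C8-C7 at the transition state, 0.34, is larger than that of C2-H8, 0.27. Expressed as progress, C8-H8 has covered 80% of the way to its product bond order at the transition state, and C2-C7 has covered 61% of the way to its product bond order. By this measure, C8-H8 is further along towards breaking than the forecaster's guess of roughly midway. On the forming side, C8-C7 has covered 38% of the way to its product bond order, and C2-H8 has covered 28% of the way to its product bond order. We can also write down that on average the four forming and breaking bonds stand at 52% of their change in bond order. As to where the saddle point lies between the two ends, the blind forecast that the transition state would be central holds: this is a central transition state.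

What is left on the board is the height of the climb. The convention comes before any number: energies are given in electronic energy at ωB97M-V/def2-TZVP//B3LYP-D3(BJ)/def2-SVP in the gas phase, unless something else is named, and a barrier is counted from the minimum at the reactant end of the path. The path ends at a reaction energy of 18.4 kcal/mol in electronic energy between the minima at the two ends of the path at ωB97M-V/def2-TZVP//B3LYP-D3(BJ)/def2-SVP in the gas phase. For the climb itself we get a 93.2 kcal/mol barrier in electronic energy above the minimum at the reactant end of the path at B3LYP-D3(BJ)/def2-SVP in the gas phase. A second functional on the same structures yields a 97.7 kcal/mol barrier in electronic energy above the minimum at the reactant end of the path at M06-2X/def2-TZVP//B3LYP-D3(BJ)/def2-SVP in the gas phase. Finally the calculation gives a 97.6 kcal/mol barrier in electronic energy above the minimum at the reactant end of the path at ωB97M-V/def2-TZVP//B3LYP-D3(BJ)/def2-SVP in the gas phase. Set against this number, the blind forecast of 85.0 kcal/mol for the barrier in electronic energy above the minimum at the reactant end of the path at ωB97M-V/def2-TZVP//B3LYP-D3(BJ)/def2-SVP in the gas phase came out 12.6 kcal/mol too low.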